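`O=[C:4]1[CH2:1][CH:9]=[C:3](C(F)(F)F)[CH2:2][O:7]1`

How much does the group on C3 matter when a ring falls apart into carbon dioxide and a diene? The trifluoromethyl member starts from `O=C1CC=C(C(F)(F)F)CO1`, the acetyl(methyl)amino member from `CC(=O)N(C)C1=CCC(=O)OC1`: each a six-membered lactone ring. The swap puts one group in place of another and leaves every other atom as drawn. With labels, the trifluoromethyl member runs `O=[C:4]1[CH2:1][CH:9]=[C:3](C(F)(F)F)[CH2:2][O:7]1>>O=[C:4]=[O:7].FC(F)(F)[C:3]([CH:9]=[CH2:1])=[CH2:2]`. Two bonds break, C1-C4 and C2-O7. C1-C9 rises to a double bond, C3-C2 rises to a double bond, O7-C4 rises to a double bond, and C9-C3 drops to a single bond. C3 carries the varied group and has neither of the breaking bonds on it. It stands next to C2, an atom that loses a bond, and two bonds away from C1.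

What has to be known? Does the barrier move at all? If it does, does anything at the transition state move with it, at the atoms beside the group or at those beyond? Where does each reaction end?

The terms of the count come first: unless something else is named, an energy here is an electronic energy at ωB97M-V/def2-TZVP on geometries from B3LYP-D3(BJ)/def2-SVP in the gas phase, and a barrier is counted from the reactant at its lowest located minimum. On the barrier itself, going from the trifluoromethyl member to the acetyl(methyl)amino member raises the barrier in electronic energy above the reactant at its lowest located minimum at ωB97M-V/def2-TZVP//B3LYP-D3(BJ)/def2-SVP in the gas phase by 1.2 kcal/mol, from 46.9 kcal/mol to 48.1 kcal/mol.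

A barrier is one number for the whole step, and the transition states need a look of their own. For the measures used there, bond orders are Wiberg bond orders in the IAO basis and charges are IAO charges, at B3LYP-D3(BJ)/def2-SVP. The breaking bond on the atom next to the group is C2-O7; the other is C1-C4. Which of the two has come further in each member? In the calculation, at the transition state of the trifluoromethyl member, C1-C4 is less advanced than C2-O7. Turning to the other group, at the transition state of the acetyl(methyl)amino member, C2-O7 is further along than C1-C4.

Does the swap alter the share of each bond's change, or the charges on the atoms of the ring? The two members are about the same in the share of its change in bond order that C1-C4 has made, the share of its change in bond order that C2-O7 has made, the charge on C1, the charge on O7 and the charge on C4, all at the transition state. The atom beside the group is C2, and its charge needs a look on its own: the charge on C2 at the transition state of the acetyl(methyl)amino member, -0.11 e, is more negative than that at the transition state of the trifluoromethyl member, -0.08 e.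

Where along the path do the saddle points stand? The transition state is central in both members. And where does the step end? The reaction energy in electronic energy between the separate, relaxed molecules of the two sides at ωB97M-V/def2-TZVP//B3LYP-D3(BJ)/def2-SVP in the gas phase for the trifluoromethyl member, 1.9 kcal/mol, and that for the acetyl(methyl)amino member, 1.5 kcal/mol, are about the same.

One test remains for a sceptic: how far does the gap between the barriers hang on the method? The barrier in electronic energy above the reactant at its lowest located minimum at B3LYP-D3(BJ)/def2-SVP in the gas phase for the trifluoromethyl member, 42.2 kcal/mol, and that for the acetyl(methyl)amino member, 42.2 kcal/mol, are about the same.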